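How does the step `C[Si](C)(C)[C:10](=[O:8])[CH:5]=[C:6]=[O:3].FC(F)(F)[CH:4]=[O:9]>>C[Si](C)(C)[C:10]1=[CH:5][C:6](=[O:3])[O:9][C@H:4](C(F)(F)F)[O:8]1` run, and what does its transition state look like?

On seeing the two structures the forecaster pictured the ketene carbon C6 as a hard electrophilic site that the aldehyde oxygen O9 should attack with ease. Before we follow this thought any further, let us slowly read the drawing.

The step drawn here, read from left to right, is a [4+2] cycloaddition of an alpha-oxoketene with a carbonyl compound to a 1,3-dioxin-4-one. To keep the two molecules apart, we use these names: partner A is `C[Si](C)(C)[C:10](=[O:8])[CH:5]=[C:6]=[O:3]`, which bears O3, C5, C6, O8 and C10, and partner B is `[O:9]=[CH:4]C(F)(F)F`, which bears C4 and O9.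

Partner A carries the trimethylsilyl group on C10. C10 is double-bonded to O8 and single-bonded to C5. C5 is double-bonded to C6, and C6 is double-bonded to O3. Partner B carries the trifluoromethyl group on C4, and C4 is double-bonded to O9. The product on the right holds a six-membered ring. You can trace it with your finger: O8, C10, C5, C6, O9, C4 and back to O8. Two bonds form, O8-C4 and C6-O9, and they close that ring. C10-C5 rises to a double bond. O8-C10, C5-C6 and C4-O9 each drop to a single bond.

Now back to the forecast. From its first thought the forecaster expected a short C6-O9 distance at the transition state. The forecaster reasoned that O8 would have to add to the aldehyde carbon C4, and it expected that bond to stay long at the same point. The forecaster reasoned that the trifluoromethyl group would make C4 a good acceptor for O8, and it judged that this should compensate for the reduced donor power of O9. The forecaster reasoned that two new sigma bonds and the loss of the cumulene should make the step release free energy, and it expected an early transition state with the ring still open. The forecaster judged that the price of bringing two molecules together at standard concentration should come on top of these effects, and it inferred a barrier in free energy from that count.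

Keep those expectations in mind while we open the calculation, one question at a time. For the energies, the level is ωB97X-D/def2-TZVP//B3LYP-D3(BJ)/def2-SVP in the gas phase and the energies are given in free energy (harmonic, 1 M), unless something else is named; a barrier is counted from the separated molecules.

How high is the climb? The calculation arrives at a 15.2 kcal/mol barrier in free energy (harmonic, 1 M) above the separated molecules at ωB97X-D/def2-TZVP//B3LYP-D3(BJ)/def2-SVP in the gas phase. The blind forecast of 21.0 kcal/mol for the barrier in free energy (harmonic, 1 M) above the separated molecules at ωB97X-D/def2-TZVP//B3LYP-D3(BJ)/def2-SVP in the gas phase was 5.8 kcal/mol too high. And where does the step end? Across the whole step the calculation has a -17.3 kcal/mol reaction energy in free energy (harmonic, 1 M) between the separate, relaxed molecules of the two sides at ωB97X-D/def2-TZVP//B3LYP-D3(BJ)/def2-SVP in the gas phase.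

Next, what does the saddle point look like at the new bonds? The optimised structure has O8-C4 measuring 2.00 Å at the transition state. The forecast of 2.45 Å for O8-C4 was 0.45 Å too long. The second new bond appears as C6-O9 measuring 2.20 Å. The forecast of 1.85 Å for C6-O9 was 0.35 Å too short. Once the ring is closed, the computed product has O8-C4 measuring 1.41 Å at the product end of the path and C6-O9 measuring 1.39 Å.

Let us look at the electrons next, starting with the frontier orbitals. The gap from the HOMO of partner A to the LUMO of partner B at B3LYP-D3(BJ)/def2-SVP, 4.1 eV, is smaller than the gap from the HOMO of partner B to the LUMO of partner A at B3LYP-D3(BJ)/def2-SVP, 6.7 eV. For the figures from here on, the bond orders are of Wiberg's kind, in the IAO basis and the charges are IAO charges, at B3LYP-D3(BJ)/def2-SVP. What does the charge do on the way up? Partner A has given up 0.12 e of charge at the transition state, and partner B has taken up 0.12 e of charge at the transition state. Atom by atom, O8 shows -0.45 e on O8 at the reactant end of the path and -0.40 e on O8 at the transition state. Its new partner's neighbour O9 shows -0.37 e on O9 at the reactant end of the path and -0.44 e on O9 at the transition state.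

One last question remains: how far has each bond come at the saddle point? Within partner A the calculation has a C10-C5 bond order of 1.25, an O8-C10 bond order of 1.57 and a C5-C6 bond order of 1.44. The ketene's own carbonyl bond stands at a C6-O3 bond order of 2.12, and the carbonyl bond of partner B stands at a C4-O9 bond order of 1.67. The two new bonds appear with an O8-C4 bond order of 0.28 and a C6-O9 bond order of 0.15. O8-C4 stands at 24% of its change in bond order, and C6-O9 stands at 14% of its change in bond order. On average the two forming bonds stand at 19% of their change in bond order. The blind forecast that the transition state would be early holds: this is an early transition state.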